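Which bonds have to be made and broken in this reaction: `CC(C)[C@@H:3]1[CH2:10][c:6]2[cH:7][cH:8][cH:5][cH:4][c:11]21>>CC(C)/[CH:3]=[c:11]1/[c:6](=[CH2:10])[cH:7][cH:8][cH:5][cH:4]1`?

The step drawn here, read from left to right, is an electrocyclic ring opening of a cyclobutene.

One bond breaks, C3-C10, and no bond forms between atoms that were apart in the reactant. Every other change is a change of order between atoms already bonded. C3-C11 and C6-C10 rise to double bonds. Around the six-membered ring, C6-C11, C4-C11, C6-C7 and C8-C5 drop to single bonds, while C7-C8 and C5-C4 rise to double bonds.

What does the reactant hold at these atoms? It has two rings sharing the C6-C11 bond: a four-membered ring of C3, C10, C6 and C11, and a benzene ring of C6, C7, C8, C5, C4 and C11. Within the four-membered ring, C3 is bonded to C11 and to C10, and C10 to C6. C3 is a stereocentre and bears an isopropyl group and one hydrogen. C10 is a methylene carbon with two hydrogens. C6 and C11 carry no hydrogen, and C7, C8, C5 and C4 carry one hydrogen each.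

What is new in the product? The four-membered ring is gone, and one six-membered ring remains, with two exocyclic double bonds on neighbouring ring carbons. C11 now bears the alkene carbon C3, with its isopropyl group and its hydrogen, and C6 bears the methylene end C10. The stereocentre at C3 is gone. Each hydrogen stays on its carbon between the two drawings.

Barriers from the reactant at its lowest located minimum, in electronic energy, in the gas phase, on geometries optimised at B3LYP-D3(BJ)/def2-SVP.

The barrier of this step: 40.5 kcal/mol at B3LYP-D3(BJ)/def2-SVP; 45.6 kcal/mol at ωB97M-V/def2-TZVP; the move, +5.1 kcal/mol.

Its class, 208 steps computed alike, has a median of +3.4 kcal/mol for that change, with eight of ten from +1.7 kcal/mol to +4.7 kcal/mol: this step lies over the upper end of that span.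

For a next step of this class computed alike: add the class's median to the barrier at B3LYP-D3(BJ)/def2-SVP and allow for 1.7 kcal/mol: so near the sum came to the barrier at ωB97M-V/def2-TZVP in eight of ten or more of these steps.

On this step itself 40.5 kcal/mol with the median added gives 43.9 kcal/mol, 1.7 kcal/mol from the 45.6 kcal/mol at ωB97M-V/def2-TZVP: within that allowance.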